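`C/[N:8]=[N+:4](\C)[N-:5]C(=O)C(F)(F)F.COC[C:9]#[CH:1]>>COC[C:9]1=[CH:1][N:5](C(=O)C(F)(F)F)[N:4](C)[N:8]1C`

`C/[N:8]=[N+:4](\C)[N-:5]C(=O)C(F)(F)F.CCO[C:9]#[CH:1]>>CCO[C:9]1=[CH:1][N:5](C(=O)C(F)(F)F)[N:4](C)[N:8]1C`

One class holds both reactions shown: taken from left to right as drawn, either one is a 1,3-dipolar cycloaddition of an azimine to an alkyne.

The methoxymethyl member and the ethoxy member hold the same azimine on the left-hand side: a chain of N8, N4 and N5 in which N8 and N4 each carry a methyl group and N5 carries a trifluoroacetyl group, with a double bond between N8 and N4, a formal positive charge on N4 and a formal negative charge on N5. The second molecule on each left-hand side is a terminal alkyne, with a triple bond between C9 and C1 and a hydrogen on C1. The right-hand side of each reaction is a single molecule with a five-membered ring, running C9, C1, N5, N4, N8 and back to C9. Two bonds stand there that the left-hand side lacks: N8-C9 and N5-C1. No bond breaks. C9-C1 drops to a double bond and N8-N4 drops to a single bond, and the formal charges on N4 and N5 are gone from the drawing.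

The one group that differs between the members stands on C9, an atom whose bonds change, on both sides of each reaction. In the methoxymethyl member, C9 carries a methylene carbon; the oxygen stands next to that carbon, two bonds from C9, and bears a methyl group. In the ethoxy member, the oxygen is bonded directly to C9 and bears an ethyl group. On the right-hand side, C9 is the ring atom bonded to N8 and C1, and the group stands on it there.

The four numbers rest on the structures optimised at B3LYP-D3(BJ)/def2-SVP; only the level changes; the reaction energies stay electronic and in the gas phase; both reaction energies are defined alike: the difference between the separate, relaxed molecules of the two sides, with the left-hand side subtracted; reaction energies are ranked with their signs, the more negative being the lower, and not ranked at 1.0 kcal/mol or less apart.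

At B3LYP-D3(BJ)/def2-SVP the methoxymethyl member shows a reaction energy of -68.1 kcal/mol, the ethoxy member one of -71.0 kcal/mol; the ethoxy member's reaction energy is the lower of the two, by 2.9 kcal/mol.

The methoxymethyl member's reaction energy at B3LYP-D3(BJ)/def2-TZVP amounts to -56.3 kcal/mol, the ethoxy member's to -61.7 kcal/mol: the ethoxy member is lower in reaction energy by 5.4 kcal/mol.

Run the ethoxy member's reaction forwards and the methoxymethyl member's backwards, on paper: the energy of that exchange is the ethoxy member's reaction energy less the methoxymethyl member's.

The methoxymethyl member's reaction energy shifts by +11.8 kcal/mol between B3LYP-D3(BJ)/def2-SVP and B3LYP-D3(BJ)/def2-TZVP; the ethoxy member's shifts by +9.3 kcal/mol; with its sign, the difference is -2.9 kcal/mol before and -5.4 kcal/mol after the change, 2.5 kcal/mol apart.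

Within the class (570 counted pairs from 377 reactions), signs aside, the median is 9.5 kcal/mol for a reaction energy's shift and 1.1 kcal/mol for a difference's change, and 1.8 kcal/mol bounds the change in eight pairs out of ten; 447 pairs can be ranked at B3LYP-D3(BJ)/def2-SVP, and at B3LYP-D3(BJ)/def2-TZVP the ranking is unchanged in 411, reversed in none and lost, as too close, in 36; this pair was itself counted.

For a pair of the class that was not counted, take the difference as it stands at B3LYP-D3(BJ)/def2-SVP and use that value at B3LYP-D3(BJ)/def2-TZVP: eight pairs out of ten stay within 1.8 kcal/mol; the ranking is kept in 411 of 447 ranked pairs; for a single reaction energy the median shift is 9.5 kcal/mol, two times the difference's 1.1 kcal/mol or more; what is measured is the change of level, not the error of either level.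

This pair: a change of 2.5 kcal/mol in the difference, outside the 1.8 kcal/mol that covers eight pairs in ten; at B3LYP-D3(BJ)/def2-SVP as at B3LYP-D3(BJ)/def2-TZVP, the lower reaction energy belongs to the ethoxy member.

How often such an estimate holds was counted on some computed cases of the class; for further cases it may hold less often.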